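Notes for later, on one ring closure. The forecaster thought at once of a ketene and an aldehyde closing to a four-membered lactone ring. Partner A is `C[C:4](=[C:8]=O)C(C)C`, which bears C4 and C8, and partner B is `CC(C)[CH:6]=[O:3]`, which bears O3 and C6. Reading the drawing: C4 carries a methyl group and an isopropyl group and is double-bonded to C8, and C8 is double-bonded to its own oxygen. C6 carries an isopropyl group and a hydrogen and is double-bonded to O3. Two bonds form, C4-C6 and C8-O3, and the ring of the product runs C4, C8, O3, C6. C4-C8 drops to a single bond, and so does C6-O3.

The forecaster reasoned that O3 would be the nucleophilic end of the carbonyl group. It reasoned that C8 would be the strongly electrophilic site between its two cumulated double bonds. The forecaster expected the methyl and isopropyl groups on C4 to push electron density into the cumulene and to make C8 less electrophilic. The forecaster argued that an aldehyde without a catalyst would be a poor partner in such a ring closure. Both points should work against an easy reaction. At the saddle point the forecaster pictured C8-O3 partly made. It expected C4-C6 to stay long, because that closure should come mostly past the saddle point. The forecaster concluded from one bond partly made and the other barely started that the transition state would be central.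

Now the calculation. The path runs in one stage. One convention for all the energies here: energies are given in electronic energy at ωB97M-V/def2-TZVP//B3LYP-D3(BJ)/def2-SVP in the gas phase, unless something else is named, and a barrier is counted from the complex of the two partners. First question, how high the climb goes: the calculation arrives at a barrier in electronic energy above the complex of the two partners at ωB97M-V/def2-TZVP//B3LYP-D3(BJ)/def2-SVP in the gas phase that comes to 31.0 kcal/mol. The blind forecast of 36.0 kcal/mol for the barrier in electronic energy above the complex of the two partners at ωB97M-V/def2-TZVP//B3LYP-D3(BJ)/def2-SVP in the gas phase came out 5.0 kcal/mol too high. Over the whole step the path has a -29.3 kcal/mol reaction energy in electronic energy between the minima at the two ends of the path at ωB97M-V/def2-TZVP//B3LYP-D3(BJ)/def2-SVP in the gas phase.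

On to the saddle-point geometry, beginning with the new carbon-carbon bond: the optimised structure has a C4-C6 distance of 2.52 Å at the transition state. The forecast of 2.35 Å for C4-C6 came out 0.17 Å too short. The other new bond stands at a C8-O3 distance of 1.71 Å. The forecast of 1.85 Å for C8-O3 came out 0.14 Å too long, which counts as a hit. For scale, the ring has a C4-C6 distance of 1.57 Å at the product end of the path and a C8-O3 distance of 1.36 Å.

On the orbital side, the calculation has the HOMO of partner A at -5.9 eV at B3LYP-D3(BJ)/def2-SVP and the LUMO of partner B at -0.7 eV at B3LYP-D3(BJ)/def2-SVP. The reverse pairing has the HOMO of partner B at -6.9 eV at B3LYP-D3(BJ)/def2-SVP and the LUMO of partner A at -0.8 eV at B3LYP-D3(BJ)/def2-SVP. The gap from the HOMO of partner B to the LUMO of partner A at B3LYP-D3(BJ)/def2-SVP, 6.1 eV, is larger than the gap from the HOMO of partner A to the LUMO of partner B at B3LYP-D3(BJ)/def2-SVP, 5.2 eV.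

Now a yardstick for charges and bonds: charges are IAO charges and bond orders are Wiberg bond orders in the IAO basis, at B3LYP-D3(BJ)/def2-SVP. Partner A has taken up 0.06 e of charge at the transition state, and partner B has given up 0.06 e of charge at the transition state. For the two new bonds, the bond order of C4-C6 at the transition state, 0.27, is smaller than that of C8-O3, 0.50. The two drawn double bonds that react stand at a bond order of 1.36 for C4-C8 at the transition state and a bond order of 1.42 for C6-O3. Expressed as progress, C4-C6 has covered 28% of the way to its product bond order, and C8-O3 has covered 47% of the way to its product bond order. On average the two forming bonds stand at 37% of their change in bond order, and the calculation has a synchronicity of 0.74 at the transition state. The blind forecast that the transition state would be central does not hold: this is an early transition state.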